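At the transition state of `C[S:9][O:8][C@@H:6](c1ccc([N+](=O)[O-])cc1)[C:2]#[CH:4]>>C[S@:9]([CH:4]=[C:2]=[CH:6]c1ccc([N+](=O)[O-])cc1)=[O:8]`, the reacting atoms form a ring of five: S9, O8, C6, C2 and C4. Walk along those atoms on the drawing of the starting material. A methyl group is bonded to sulfur S9, S9 is joined to oxygen O8, and O8 is joined to C6, the carbon that carries one hydrogen, the nitrophenyl ring and the alkyne. The alkyne runs from C2 out to C4, which ends the chain with its hydrogen. S9 and C4 share no bond in the starting material, and in the product they do. C4-S9 forms and C6-O8 breaks, leaving O8 attached to sulfur alone. O8-S9 rises to a double bond as drawn, C2-C6 rises to a double bond, and C4-C2 drops from a triple to a double bond. The nitrophenyl ring is drawn alike on both sides.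

As drawn, from left to right, this step is a [2,3]-sigmatropic rearrangement of a propargylic sulfenate to an allenyl sulfoxide.

The structures leave the energies open. How high is the barrier to this reorganisation? Does the product lie above or below the starting material? How far do those numbers differ from level to level? The saddle point and the minima on both sides were optimised at B3LYP-D3(BJ)/def2-SVP, in gas phase. M06-2X/6-31G(d) and ωB97X-D/6-311+G(d,p) are single points on those geometries.

Unless something else is named, barriers are counted from the reactant at its lowest located minimum and given in electronic energy, in the gas phase, at B3LYP-D3(BJ)/def2-SVP. The climb from the sulfenate to the saddle point comes out in the calculation as a barrier of 17.5 kcal/mol in electronic energy above the reactant at its lowest located minimum at B3LYP-D3(BJ)/def2-SVP in the gas phase. The first single-point level gives a barrier of 26.3 kcal/mol in electronic energy above the reactant at its lowest located minimum at M06-2X/6-31G(d)//B3LYP-D3(BJ)/def2-SVP in the gas phase. The second single-point level, on the same saddle point, gives a barrier of 23.4 kcal/mol in electronic energy above the reactant at its lowest located minimum at ωB97X-D/6-311+G(d,p)//B3LYP-D3(BJ)/def2-SVP in the gas phase.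

Now the two ends of the step, the sulfenate and the allenyl sulfoxide. The optimised structures have a reaction energy of 0.8 kcal/mol in electronic energy between the reactant and the product, each at its lowest located minimum at B3LYP-D3(BJ)/def2-SVP in the gas phase. The first single-point level gives a reaction energy of 4.7 kcal/mol in electronic energy between the reactant and the product, each at its lowest located minimum at M06-2X/6-31G(d)//B3LYP-D3(BJ)/def2-SVP in the gas phase. The second single-point level gives a reaction energy of 1.1 kcal/mol in electronic energy between the reactant and the product, each at its lowest located minimum at ωB97X-D/6-311+G(d,p)//B3LYP-D3(BJ)/def2-SVP in the gas phase.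

How far does each single-point barrier lie from the barrier at the geometry's own level? With B3LYP-D3(BJ)/def2-SVP as the reference, M06-2X/6-31G(d)//B3LYP-D3(BJ)/def2-SVP gives a barrier, counted from the reactant at its lowest located minimum, that is 8.8 kcal/mol higher, in electronic energy in the gas phase. For the second single-point level, with B3LYP-D3(BJ)/def2-SVP as the reference, ωB97X-D/6-311+G(d,p)//B3LYP-D3(BJ)/def2-SVP gives a barrier, counted from the reactant at its lowest located minimum, that is 5.9 kcal/mol higher, in electronic energy in the gas phase. Outside that comparison, ωB97M-V/def2-TZVP, which benchmarks usually find more accurate, gives this step a reaction energy of -5.9 kcal/mol on the same geometries. In electronic energy the step is therefore downhill, not uphill. ωB97M-V/def2-TZVP also gives this step a barrier of 21.9 kcal/mol, though there it is not clearly the better level.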